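`C/[CH:12]=[CH:4]/[CH2:8][O:5][c:9]1[cH:10][cH:13][c:11](-c2ncco2)[cH:3][cH:1]1`

Read as drawn, the reactant has a methyl group on C12, which is joined by a double bond to C4. C4 in turn is joined to the methylene carbon C8, and C8 carries the ether oxygen O5. On its other side O5 is bonded to C9 of a benzene ring. The ring neighbours of C9 are C10 and C1, both bearing hydrogen, and the oxazole ring stands on C11, directly opposite C9 and linked to C10 through C13. C12, the methyl-bearing end of the side chain, and the ring carbon C10 are the pair of atoms that the drawing joins.

The step as drawn is `C/[CH:12]=[CH:4]/[CH2:8][O:5][c:9]1[cH:10][cH:13][c:11](-c2ncco2)[cH:3][cH:1]1>>C[C@H:12]([CH:4]=[CH2:8])[C@H:10]1[C:9](=[O:5])[CH:1]=[CH:3][C:11](c2ncco2)=[CH:13]1`. The step drawn here, read from left to right, is a Claisen-type [3,3]-sigmatropic rearrangement of an allyl vinyl or allyl aryl ether, sulfide or amine.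

In the drawn product C10 carries a hydrogen and the carbon that holds the methyl group and a vinyl group, and C9 is a ketone carbon. C10-C12 forms and O5-C8 breaks. C9-O5 rises to a double bond, C8-C4 rises to a double bond, and C4-C12 drops to a single bond. In the ring, C10-C9 and C10-C13 drop to single bonds, while C13-C11 and C3-C1 rise to double bonds. What the drawing leaves open is the height of the path, the place of its transition state and the sequence in which C10-C12 and O5-C8 change.

Two conventions apply: what follows is electronic energy at B3LYP-D3(BJ)/def2-SVP in the gas phase, with each barrier counted from the minimum at the reactant end of the path, wherever nothing else is named; by bond order is meant the Wiberg bond order in the IAO basis, by charge the IAO charge.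

The atoms to watch on the climb are the pairs C10, C12 and O5, C8. 25% of the way along the stretch of the path in which the bonds change, the electronic energy at B3LYP-D3(BJ)/def2-SVP in the gas phase lies 25.6 kcal/mol above the minimum at the reactant end of the path; C10-C12 measures 2.54 Å (bond order 0.09), O5-C8 measures 1.85 Å (0.60).

How high is the barrier? The calculation gives a 33.9 kcal/mol barrier above the minimum at the reactant end of the path, in electronic energy at B3LYP-D3(BJ)/def2-SVP in the gas phase. Beside it stands a 40.1 kcal/mol barrier above the minimum at the reactant end of the path, in electronic energy at ωB97M-V/def2-TZVP//B3LYP-D3(BJ)/def2-SVP in the gas phase.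

Where does the transition state lie? The transition state comes at 57% of the stretch of the path in which the bonds change. Judged by how far the bond changes have come at the transition state, 57% on average (under 40% early, over 60% late), the transition state is central; the per cent of the stretch says where it lies on the way, which is another measure.

Which of the two bonds has come further there? At the transition state, O5-C8 is further along than C10-C12.

Do C10-C12 and O5-C8 change together or one after the other? Along the path O5-C8 changes before C10-C12. In figures, O5-C8 reaches half of its change at 35% of the stretch of the path in which the bonds change, and C10-C12 reaches half of its change at 66% of that stretch. The path has a single stage.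

On the product side of the saddle point, the bonds to read are again C10-C12 and O5-C8. 76% of the way along the stretch of the path in which the bonds change, the electronic energy at B3LYP-D3(BJ)/def2-SVP in the gas phase lies 31.4 kcal/mol above the minimum at the reactant end of the path; C10-C12 measures 2.00 Å (bond order 0.58), O5-C8 measures 2.42 Å (0.10). The point at 76% of that stretch is not the path's end: its energy stands 14.5 kcal/mol above the minimum at the product end of the path. The step carries a 16.9 kcal/mol reaction energy between the minima at the two ends of the path, in electronic energy at B3LYP-D3(BJ)/def2-SVP in the gas phase.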